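Look at `N[c:5]1[n:9][c:8](CO)o[cH:4]1` with me, and then at `N[C:5]1=[N:9][C:8]2(CO)O[CH:4]21`. The forecaster's first thought was that this step should be a very costly one. What has to happen? C8 and C4 are the two carbons on either side of the ring oxygen, and the C8-C4 bond forms across the ring. The five-membered ring as drawn becomes a bicycle: a three-membered ring with the oxygen, joined to a four-membered ring that keeps a carbon-nitrogen double bond. C8 carries the hydroxymethyl group and C5 the amino group.

How did the forecaster get from there to a barrier? The forecaster reasoned that the stabilization of the flat ring would be given up and that two small rings would have to be built at once. It reasoned that the amino group should help the reactant side rather than the product side, since in the product it would conjugate with one isolated imine alone. The hydroxymethyl group was expected to do next to nothing. The forecaster argued that the two carbons would have to bend toward each other, and it thought this motion should be electronically disfavoured. From this the barrier was expected to lie above the energy of reaction.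

And the look of the saddle point? The forecaster reasoned that the product should lie high above the reactant, so the transition state should look like the product. The new bond was expected to be largely made there, with a distance that should lie close to the product's value.

Now to the calculation, and we begin with geometry. At the saddle point the reacting atoms C4 and C8 form a ring of three atoms with the bridging oxygen, and the optimised structure has C8-C4 measuring 1.89 Å at the transition state. On that distance, the forecast of 1.92 Å for C8-C4 was 0.03 Å too long, which counts as a hit. For reference, the end of the path shows C8-C4 measuring 1.46 Å at the product end of the path.

How far along is the bond in electronic terms? A word on terms: by bond order is meant the Wiberg bond order in the IAO basis, by charge the IAO charge, at B3LYP-D3(BJ)/def2-SVP. The analysis finds C8-C4 with a bond order of 0.37 at the transition state, and C8-C4 has made 30% of its change in bond order. Around it you see C5-C4 with a bond order of 1.08, C5-N9 with a bond order of 1.37 and C8-N9 with a bond order of 1.11. The path has a single stage. As to where the saddle point lies, the blind forecast that the transition state would be late does not hold: the saddle point is early.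

You can follow the charges on the two carbons as well. C4 starts with a charge of -0.11 e on C4 at the reactant end of the path and then carries a charge of -0.27 e on C4 at the transition state. C8 starts with a charge of 0.29 e on C8 at the reactant end of the path and then carries a charge of 0.48 e on C8 at the transition state.

What remains is the energy, and you need the convention before any value: what follows is electronic energy at ωB97M-V/def2-TZVP on geometries from B3LYP-D3(BJ)/def2-SVP in the gas phase wherever nothing else is named, with each barrier counted from the minimum at the reactant end of the path. Between reactant and bicycle the calculation gives a 53.4 kcal/mol reaction energy in electronic energy between the minima at the two ends of the path at ωB97M-V/def2-TZVP//B3LYP-D3(BJ)/def2-SVP in the gas phase. How high is the climb? Across the three methods, the barrier in electronic energy above the minimum at the reactant end of the path in the gas phase, always with the saddle point and the minima on both sides as optimised at B3LYP-D3(BJ)/def2-SVP, comes to 82.6 kcal/mol at B3LYP-D3(BJ)/def2-SVP, 80.2 kcal/mol at M06-2X/def2-TZVP and 79.3 kcal/mol at ωB97M-V/def2-TZVP. The blind forecast of 62.0 kcal/mol for the barrier in electronic energy above the minimum at the reactant end of the path at ωB97M-V/def2-TZVP//B3LYP-D3(BJ)/def2-SVP in the gas phase was 17.3 kcal/mol too low.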